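Student: When this ketene meets this alkyne, which new bond forms first, and where does the transition state lie?

Tutor: Begin with the drawing, where the reacting atoms carry labels: `O=[C:2]=[C:6](F)F.CC(C)(Br)[C:4]#[CH:8]>>CC(C)(Br)[C:4]1=[CH:8][C:2](=O)[C:6]1(F)F`. On the left stands `O=[C:2]=[C:6](F)F`. There C2 carries the oxygen atom through a double bond and is double-bonded to C6 as well, and C6 bears two fluorine atoms. Its partner is `CC(C)(Br)[C:4]#[CH:8]`. The triple bond of this molecule joins C4 and C8. C8 is the terminal carbon and carries one hydrogen atom, while C4 bears a carbon that holds two methyl groups and a bromine atom.

As drawn, from left to right, this step is a [2+2] cycloaddition of a ketene with an alkyne to a cyclobutenone.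

The right-hand side is `CC(C)(Br)[C:4]1=[CH:8][C:2](=O)[C:6]1(F)F`, a molecule with a four-membered ring. Two bonds form, C6-C4 and C2-C8. C6-C2 drops to a single bond. C8-C4 is drawn triple on the left and double on the right. The oxygen stays on C2, the two fluorine atoms stay on C6, and the carbon with the bromine stays on C4.

The drawing says which bonds change. It leaves open what you asked. Now to the calculation, with two conventions for everything that comes next. The level is B3LYP-D3(BJ)/def2-SVP in the gas phase, the energies are given in electronic energy and a barrier is counted from the complex of the two partners, unless something else is named. By bond order is meant the Wiberg bond order in the IAO basis.

Follow the path from the reactant side, and keep your eye on the pair C6 and C4 and on the pair C2 and C8. 1% into the stretch of the path in which the bonds change, the electronic energy at B3LYP-D3(BJ)/def2-SVP in the gas phase stands at 3.7 kcal/mol above the complex of the two partners; C6-C4 is 2.97 Å long (bond order 0.02), C2-C8 is 2.42 Å long (0.10).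

Next, where does the transition state lie? The transition state is reached at 15% of the stretch of the path in which the bonds change. Is that position early or late? Early or late is judged here by the bond orders: on average the two forming bonds have come 19% of their way at the transition state (early under 40%, late over 60%), which makes it early; the place on the way, in per cent of the stretch, is a second measure. And how high is the transition state? The calculation gives a 6.0 kcal/mol barrier at B3LYP-D3(BJ)/def2-SVP in the gas phase, in electronic energy, above the complex of the two partners. Alongside it stands an 8.7 kcal/mol barrier at ωB97M-V/def2-TZVP//B3LYP-D3(BJ)/def2-SVP in the gas phase, in electronic energy, above the complex of the two partners.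

Back to what you asked about the bonds: do C6-C4 and C2-C8 change together, or one after the other? Along the path C2-C8 changes before C6-C4. The same two bonds can be compared at the transition state. C2-C8 is further along than C6-C4 at the transition state. Now take C2-C8 and then C6-C4 along the stretch. C2-C8 reaches half of its change at 21% of the stretch of the path in which the bonds change, and C6-C4 reaches half of its change at 65% of that stretch. The path runs in two stages through a single transition state, with no minimum between them.

Now return to the pair C6 and C4, the atoms whose bond closes the ring, and to the pair C2 and C8. 74% into the stretch of the path in which the bonds change, the electronic energy at B3LYP-D3(BJ)/def2-SVP in the gas phase stands at 16.7 kcal/mol below the complex of the two partners; C6-C4 is 2.09 Å long (bond order 0.59), C2-C8 is 1.51 Å long (0.95). The point at 74% of that stretch is not the path's end: its energy stands 54.1 kcal/mol above the minimum at the product end of the path. Over the step as drawn, the calculation finds a -70.8 kcal/mol reaction energy at B3LYP-D3(BJ)/def2-SVP in the gas phase, in electronic energy, between the minima at the two ends of the path.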